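`N#Cc1ccc(-c2ccccc2[C:1]2=[CH:9][C:7](=[O:2])[C:6](=[O:8])[O:3]2)cc1`

Notes on this one, for later. The ring has five atoms: C1, C9, C7, C6 and O3. C1 carries an aryl ring, and that ring bears a second ring with the cyano group on it. C9 carries one hydrogen. C7 bears the ketone oxygen O2. C6 bears the exocyclic oxygen O8 and is bonded to the ring oxygen O3. The reaction as drawn: `N#Cc1ccc(-c2ccccc2[C:1]2=[CH:9][C:7](=[O:2])[C:6](=[O:8])[O:3]2)cc1>>N#Cc1ccc(-c2ccccc2[C:1]([CH:9]=[C:7]=[O:2])=[O:3])cc1.[C-:6]#[O+:8]`. The step drawn here, read from left to right, is a loss of carbon monoxide from a furan-2,3-dione to an alpha-oxoketene. Two bonds break, O3-C6 and C6-C7, and C6 leaves with O8. In the same step O3-C1 rises to a double bond, C7-C9 rises to a double bond, C6-O8 rises to a triple bond and C9-C1 drops to a single bond.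

The forecaster reasoned that stretching O3-C6 would let O3 take up negative charge, spread through C1 and C9 onto the C7 carbonyl. It reasoned that stretching C6-C7 instead would put charge on C7 with little stabilization. From the structures one would then expect O3-C6 to lead and C6-C7 to follow. The whole change should run in one stage, with a single transition state and no intermediate. The forecaster judged that the transition state should lie midway between the two ends. The forecaster reasoned that a ring of this kind should come apart on ordinary heating, and it guessed the barrier from that.

Now the path. For the conventions, energies are given in electronic energy at B3LYP-D3(BJ)/def2-SVP in the gas phase, unless something else is named, and a barrier is counted from the minimum at the reactant end of the path. Also, by bond order is meant the Wiberg bond order in the IAO basis, by charge the IAO charge.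

The ones to watch are O3-C6 and C6-C7: 1% into the stretch of the path in which the bonds change, the electronic energy at B3LYP-D3(BJ)/def2-SVP in the gas phase stands at 4.9 kcal/mol above the minimum at the reactant end of the path; O3-C6 is 1.47 Å long (bond order 0.88), C6-C7 is 1.62 Å long (0.83).

Where does the transition state lie? The transition state comes at 48% of the stretch of the path in which the bonds change. The blind forecast that the transition state would be central does not hold: the two breaking bonds have made 67% of their change in bond order at the transition state, on average: by that measure (under 40% early, over 60% late) it is late; where it lies on the way, in per cent of the stretch, is another measure.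

Do O3-C6 and C6-C7 change together or one after the other? The blind forecast that O3-C6 would change before C6-C7 along the path holds: along the path C6-C7 lags behind O3-C6. O3-C6 reaches half of its change at 26% of the stretch of the path in which the bonds change, and C6-C7 reaches half of its change at 43% of that stretch.

How high is the climb? The calculation gives a 27.1 kcal/mol barrier in electronic energy above the minimum at the reactant end of the path at ωB97M-V/def2-TZVP//B3LYP-D3(BJ)/def2-SVP in the gas phase. Beside it stands a 27.4 kcal/mol barrier in electronic energy above the minimum at the reactant end of the path at B3LYP-D3(BJ)/def2-SVP in the gas phase. The blind forecast of 32.0 kcal/mol for the barrier in electronic energy above the minimum at the reactant end of the path at B3LYP-D3(BJ)/def2-SVP in the gas phase was 4.6 kcal/mol too high.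

As to the shape of the path, the blind forecast that the path would run in one stage holds: the path runs in one stage.

Now O3-C6 and C6-C7 once more: 99% into the stretch of the path in which the bonds change, the electronic energy at B3LYP-D3(BJ)/def2-SVP in the gas phase stands at 22.3 kcal/mol above the minimum at the reactant end of the path; O3-C6 is 2.48 Å long (bond order 0.07), C6-C7 is 2.71 Å long (0.05). The point at 99% of that stretch is not the path's end: its energy stands 5.0 kcal/mol above the minimum at the product end of the path. For the whole step the calculation has a reaction energy in electronic energy between the minima at the two ends of the path at B3LYP-D3(BJ)/def2-SVP in the gas phase that comes to 17.3 kcal/mol.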